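`C[N@@+:6](c1ccccc1)([CH2:2][C:7]#[CH:1])[O-:5]>>C[N:6](c1ccccc1)[O:5][CH:1]=[C:7]=[CH2:2]`

`C[N@@+:6](c1ccccc1Cl)([CH2:2][C:7]#[CH:1])[O-:5]>>C[N:6](c1ccccc1Cl)[O:5][CH:1]=[C:7]=[CH2:2]`

Each of the two reactions drawn here, read from left to right, is a [2,3] shift of propargylamine N-oxides to O-allenyl hydroxylamines.

In the phenyl member and the 2-chlorophenyl member alike, the reacting atoms and their connections stay the same. Each reactant is a tertiary amine oxide: N6 carries a formal positive charge and four substituents, namely a methyl group, an aryl ring, O5 with a formal negative charge, and a propargyl chain. That chain begins at the methylene carbon C2, runs to C7 and ends in the terminal alkyne carbon C1, which bears one hydrogen. In both reactions a new bond C1-O5 forms and C2-N6 breaks, while O5 stays bound to N6. C7-C2 rises to a double bond, and C1-C7, drawn triple in the reactant, is drawn double in the product. The one change between the members lies in the aryl ring: the 2-chlorophenyl member has a chlorine atom on the ring carbon adjacent to the carbon bonded to N6, where the phenyl member has a hydrogen. The ring stands on N6, one end of the breaking bond, and the carbon bearing the chlorine is two bonds from N6. Each product is neutral: N6 keeps its methyl group and aryl ring, and O5 links it to C1 of the allene C1, C7, C2, which ends in a methylene group at C2.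

Two barriers that lie 1.0 kcal/mol or less apart count as too close to call; the numbers compared are electronic energies at B3LYP-D3(BJ)/def2-SVP; both members' barriers are counted from the reactant at its lowest located minimum; each structure is the one optimised in the gas phase, with the solvent model added by a single-point calculation.

For the phenyl member the barrier in the gas phase is 12.6 kcal/mol, for the 2-chlorophenyl member it is 12.0 kcal/mol, a gap of 0.6 kcal/mol: too close to call.

In a conductor-like polarizable continuum model of acetonitrile, the phenyl member has a barrier of 14.7 kcal/mol and the 2-chlorophenyl member one of 15.9 kcal/mol; between the two lies a gap of 1.2 kcal/mol, the phenyl member being the lower.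

From the gas phase to the conductor-like model of acetonitrile the phenyl member's barrier moves by +2.1 kcal/mol and the 2-chlorophenyl member's by +3.9 kcal/mol: the gap (the 2-chlorophenyl member's barrier less the phenyl member's) goes from -0.6 kcal/mol to +1.2 kcal/mol and so moves by 1.8 kcal/mol.

Over 46 counted pairs, made of 36 reactions of this class, the same change of medium moves a barrier by 2.7 kcal/mol in the median and a pair's gap by 0.4 kcal/mol, sizes without sign; eight of ten gaps move by 0.7 kcal/mol or less; the order that is called in the gas phase, in 18 pairs, stands in the conductor-like model of acetonitrile in 14, is turned round in none and is too close to call in 4; this pair is among those counted.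

As for a further pair of this class, the gap in the gas phase carries over to the conductor-like model of acetonitrile as it is, within 0.7 kcal/mol in eight cases of ten; a single barrier is another matter: its median move, 2.7 kcal/mol, is at least twice the gap's, 0.4 kcal/mol; these numbers are on the change of medium alone, not on how true the continuum model is.

The gap of this pair moves by 1.8 kcal/mol, which lies beyond the 0.7 kcal/mol that covers eight cases of ten; the order of the two is too close to call in the gas phase and called in the conductor-like model of acetonitrile, with the phenyl member the lower.

How often such an estimate holds was counted on some computed cases of the class; for further cases it may hold less often.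

With the geometries unchanged, a better level, ωB97M-V/def2-TZVP, gives gas-phase barriers of 22.6 kcal/mol for the phenyl member and 21.8 kcal/mol for the 2-chlorophenyl member.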